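`Br[C:8](=[CH2:2])[CH:1]=[O:3].C1C[CH:5]=[CH:4]O1>>Br[C:8]1=[CH:1][O:3][C@H:4]2OCC[C@H:5]2[CH2:2]1`

`CC[C:8](=[CH2:2])[CH:1]=[O:3].C1C[CH:5]=[CH:4]O1>>CC[C:8]1=[CH:1][O:3][C@H:4]2OCC[C@H:5]2[CH2:2]1`

One class holds both reactions shown: taken from left to right as drawn, either one is a hetero-Diels-Alder reaction of a heterodiene with an alkene.

Common to the bromo member and the ethyl member is one molecule on the left-hand side: a five-membered ring holding one oxygen atom, with a double bond between C5 and C4, where C4 is the carbon bonded to the ring oxygen. Beside it stands an unsaturated aldehyde. In this molecule C2 is a methylene end double-bonded to C8, C8 is singly bonded to C1, and C1 is the aldehyde carbon, double-bonded to O3. The right-hand side of each member is a single molecule with two fused rings: the original five-membered ring and a new six-membered ring of C2, C8, C1, O3, C4 and C5. Two bonds are present there that the left-hand side lacks: the new single bonds C2-C5 and O3-C4. The double bonds C2-C8, C1-O3 and C5-C4 are gone, each of them drops to a single bond, and C8-C1 rises to a double bond. The one group changed is the substituent on C8: a bromine atom in the bromo member, an ethyl group in the ethyl member. On both sides it stands directly on C8, an atom whose bonds change. On the right-hand side C8 belongs to the new six-membered ring, next to C2, the carbon of the new bond C2-C5.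

The same structures, optimised at B3LYP-D3(BJ)/def2-SVP, are used for both kinds of energy, and the harmonic frequencies come from that level; a difference of 1.0 kcal/mol or less is too close to call; above that, the lower reaction energy is the more negative or less positive one; right-hand side less left-hand side, taken between the separate, relaxed molecules of the two sides: that is either member's reaction energy; the level B3LYP-D3(BJ)/def2-SVP and the gas phase are common to the four reaction energies; the conditions behind a free energy are an ideal gas at 1 atm for each molecule, and 298.15 K; where two molecules become one, the free motion of two is traded for vibration in one, and the entropy so lost puts the reaction energy in free energy above the electronic one.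

In electronic energy the reaction energy of the bromo member is -36.7 kcal/mol and that of the ethyl member -33.2 kcal/mol, so that the bromo member lies 3.5 kcal/mol lower.

In free energy the bromo member shows a reaction energy of -17.4 kcal/mol, the ethyl member one of -14.3 kcal/mol; the bromo member's reaction energy is the lower of the two, by 3.1 kcal/mol.

The difference, the ethyl member's reaction energy less the bromo member's, is what a formal exchange would cost or give: the ethyl member's reaction forwards together with the bromo member's backwards.

The bromo member's reaction energy shifts by +19.3 kcal/mol between electronic energy and free energy; the ethyl member's shifts by +18.9 kcal/mol; the difference was +3.5 kcal/mol and becomes +3.1 kcal/mol: a change of 0.4 kcal/mol.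

Within the class (112 counted pairs from 141 reactions), this change of the kind of energy shifts a reaction energy by 19.0 kcal/mol and the difference within a pair by 0.2 kcal/mol, median sizes; in eight pairs out of ten the difference changes by at most 0.4 kcal/mol; 76 pairs can be ranked in electronic energy, and in free energy the ranking is unchanged in 69, reversed in none and lost, as too close, in 7; the pairs counted for the class include this pair.

On a further pair from this class, carry the difference in electronic energy over unchanged; eight times out of ten the difference in free energy lies within 0.4 kcal/mol of that; of the 76 ranked pairs the ranking survives in 69; single reaction energies are shifted at least twice as much, 19.0 kcal/mol against 0.2 kcal/mol in the median; the accuracy of the harmonic treatment is not what these counts test.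

For this pair the rule is off by 0.4 kcal/mol, a miss within the 0.4 kcal/mol that covers eight pairs in ten; in electronic energy as in free energy, the lower reaction energy belongs to the bromo member.

How often such an estimate holds was counted on some computed cases of the class; for further cases it may hold less often.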